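In `F/[CH:7]=[CH:4]/[CH:8]=[CH2:9]` a fluorine sits on C7 at one end of the four-carbon chain, and C9 at the other end is a methylene end. In `O=C[C:5](Cl)=[CH2:6]` the chlorine and the formyl group both stand on C5, while C6 carries only hydrogens. The step as drawn is `F/[CH:7]=[CH:4]/[CH:8]=[CH2:9].O=C[C:5](Cl)=[CH2:6]>>O=C[C@@:5]1(Cl)[C@@H:7](F)[CH:4]=[CH:8][CH2:9][CH2:6]1`. The step drawn here, read from left to right, is a Diels-Alder reaction. C7-C5 and C9-C6 form, so a ring of six atoms closes. C8-C4 rises to a double bond, and C9-C8, C4-C7 and C6-C5 each drop to a single bond. The transition state discussed here is endo, with the formyl group s-cis to the C5-C6 double bond.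

From the structures one would expect the formyl group and the chlorine to activate the C5-C6 double bond strongly. The forecaster judged the single fluorine a poor donor, and it thought the diene only weakly perturbed. The forecaster reasoned that the quaternary centre forming at C5 beside the fluorine should raise the barrier. For the overall change, the forecaster reasoned that two pi bonds becoming two sigma bonds should release much energy. The forecaster expected the chlorinated centre and the allylic fluorine to reduce that gain modestly.

What follows is electronic energy at ωB97M-V/def2-TZVP on geometries from B3LYP-D3(BJ)/def2-SVP in the gas phase, with each barrier counted from the separated molecules, wherever nothing else is named. The climb to the saddle point comes to a 15.2 kcal/mol barrier above the separated molecules, in electronic energy at ωB97M-V/def2-TZVP//B3LYP-D3(BJ)/def2-SVP in the gas phase. On the height of that saddle point, the blind forecast of 18.0 kcal/mol for the barrier in electronic energy above the separated molecules at ωB97M-V/def2-TZVP//B3LYP-D3(BJ)/def2-SVP in the gas phase turned out 2.8 kcal/mol too high.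

The kinds of energy can now be taken in turn. Zero-point energy gives a 17.1 kcal/mol barrier above the separated molecules, in electronic energy with zero-point energy at ωB97M-V/def2-TZVP//B3LYP-D3(BJ)/def2-SVP in the gas phase. Enthalpy gives a 16.4 kcal/mol barrier above the separated molecules, in enthalpy at ωB97M-V/def2-TZVP//B3LYP-D3(BJ)/def2-SVP in the gas phase. The free energy of activation is the free-energy difference between the saddle point and the separated reactants at a stated temperature and standard state. The harmonic treatment yields a 30.0 kcal/mol barrier above the separated molecules, in free energy (harmonic, 1 atm) at ωB97M-V/def2-TZVP//B3LYP-D3(BJ)/def2-SVP in the gas phase. Treating the low modes after Grimme gives a 30.6 kcal/mol barrier above the separated molecules, in free energy (low modes after Grimme, 1 atm) at ωB97M-V/def2-TZVP//B3LYP-D3(BJ)/def2-SVP in the gas phase. The other standard state gives a 28.1 kcal/mol barrier above the separated molecules, in free energy (harmonic, 1 M) at ωB97M-V/def2-TZVP//B3LYP-D3(BJ)/def2-SVP in the gas phase and, with the low modes after Grimme, a 28.7 kcal/mol barrier above the separated molecules, in free energy (low modes after Grimme, 1 M) at ωB97M-V/def2-TZVP//B3LYP-D3(BJ)/def2-SVP in the gas phase.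

The functional can be varied next. One set of structures, the saddle point and the minima on both sides as optimised at B3LYP-D3(BJ)/def2-SVP, gives a barrier in electronic energy above the separated molecules in the gas phase of 7.1 kcal/mol at B3LYP-D3(BJ)/def2-SVP, 10.7 kcal/mol at M06-2X/6-31G(d), 8.3 kcal/mol at PBE0-D3(BJ)/def2-TZVP, 15.2 kcal/mol at ωB97X-D/def2-TZVP and 15.2 kcal/mol at ωB97M-V/def2-TZVP. From B3LYP-D3(BJ)/def2-SVP to M06-2X/6-31G(d)//B3LYP-D3(BJ)/def2-SVP the barrier, counted from the separated molecules, rises by 3.6 kcal/mol; both barriers are in electronic energy in the gas phase. In the same comparison, from B3LYP-D3(BJ)/def2-SVP to PBE0-D3(BJ)/def2-TZVP//B3LYP-D3(BJ)/def2-SVP the barrier, counted from the separated molecules, rises by 1.2 kcal/mol; both barriers are in electronic energy in the gas phase. For the remaining functional, from B3LYP-D3(BJ)/def2-SVP to ωB97X-D/def2-TZVP//B3LYP-D3(BJ)/def2-SVP the barrier, counted from the separated molecules, rises by 8.1 kcal/mol; both barriers are in electronic energy in the gas phase.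

Continuum models of solvent come last. At B3LYP-D3(BJ)/def2-SVP, in electronic energy, a conductor-like polarizable continuum model of toluene in place of the gas phase moves the barrier, counted from the separated molecules, by 0.4 kcal/mol: the two values count as about the same. With the second model of toluene, at B3LYP-D3(BJ)/def2-SVP, in electronic energy, the SMD (solvation model based on density) continuum model of toluene in place of the gas phase moves the barrier, counted from the separated molecules, by 0.9 kcal/mol: the two values count as about the same. Acetonitrile comes next: at B3LYP-D3(BJ)/def2-SVP, in electronic energy, a conductor-like polarizable continuum model of acetonitrile in place of the gas phase moves the barrier, counted from the separated molecules, by 0.9 kcal/mol: the two values count as about the same. At B3LYP-D3(BJ)/def2-SVP, in electronic energy, the SMD (solvation model based on density) continuum model of acetonitrile in place of the gas phase lowers the barrier, counted from the separated molecules, by 1.6 kcal/mol.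

The step ends in the ring `O=C[C@]1(Cl)CCC=C[C@@H]1F`. The calculation finds a reaction energy of -48.4 kcal/mol between the separate, relaxed molecules of the two sides, in electronic energy at ωB97M-V/def2-TZVP//B3LYP-D3(BJ)/def2-SVP in the gas phase. The blind forecast of -36.0 kcal/mol for the reaction energy in electronic energy between the separate, relaxed molecules of the two sides at ωB97M-V/def2-TZVP//B3LYP-D3(BJ)/def2-SVP in the gas phase turned out 12.4 kcal/mol too high. The path itself shows a reaction energy of -46.3 kcal/mol between the minima at the two ends of the path, in electronic energy at ωB97M-V/def2-TZVP//B3LYP-D3(BJ)/def2-SVP in the gas phase. The geometry's functional shows a reaction energy of -43.0 kcal/mol between the minima at the two ends of the path, in electronic energy at B3LYP-D3(BJ)/def2-SVP in the gas phase.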